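Look at `C[O:5][C:1](=O)[N:2]=[C:7]=N` with me and read off what sits where. C1 is a carbonyl carbon. It carries the methoxy oxygen O5 on one side and the nitrogen N2 on the other. N2 is doubly bonded to C7, and C7 is doubly bonded again to a terminal nitrogen that bears a hydrogen. What does the product `[H]/N=[C:7](\[N:2]=[C:1]=O)[O:5]C` tell you? The methoxy group has changed its seat. C7-O5 forms, and O5-C1 breaks. As drawn, C7-N2 drops to a single bond and N2-C1 rises to a double bond. The methyl group stays on O5 throughout, and the carbonyl oxygen stays on C1.

Which atoms take part at the saddle point? C1, N2, C7 and O5, and there they form a ring of four atoms.

The saddle point and the minima on both sides of it were optimised at B3LYP-D3(BJ)/def2-SVP. Every other level you meet today is a single point on those geometries. Now the open questions. How high is the barrier for moving the methoxy group across? What number do you read for it when the level is another one? And how large is each shift against the geometry's own level?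

Before any energy, you need the convention: energies are given in electronic energy at B3LYP-D3(BJ)/def2-SVP in the gas phase, unless something else is named, and a barrier is counted from the minimum at the reactant end of the path.

Start with the barriers. In the calculation, with the saddle point and the minima on both sides kept as optimised at B3LYP-D3(BJ)/def2-SVP, the barrier in electronic energy above the minimum at the reactant end of the path in the gas phase comes to 35.8 kcal/mol at B3LYP-D3(BJ)/def2-SVP, 36.6 kcal/mol at B3LYP/def2-SVP, 37.0 kcal/mol at M06-2X/def2-TZVP and 34.2 kcal/mol at ωB97M-V/def2-TZVP.

What about the reaction energies? At the geometry's own level you find a reaction energy in electronic energy between the minima at the two ends of the path at B3LYP-D3(BJ)/def2-SVP in the gas phase that comes to -5.9 kcal/mol. With the dispersion term left out there is a reaction energy in electronic energy between the minima at the two ends of the path at B3LYP/def2-SVP//B3LYP-D3(BJ)/def2-SVP in the gas phase that comes to -5.6 kcal/mol. The next level has a reaction energy in electronic energy between the minima at the two ends of the path at M06-2X/def2-TZVP//B3LYP-D3(BJ)/def2-SVP in the gas phase that comes to -5.8 kcal/mol. The remaining one yields a reaction energy in electronic energy between the minima at the two ends of the path at ωB97M-V/def2-TZVP//B3LYP-D3(BJ)/def2-SVP in the gas phase that comes to -6.0 kcal/mol.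

Now the shifts, in the same order of levels. For the dispersion term, at B3LYP-D3(BJ)/def2-SVP, in electronic energy, the D3(BJ) dispersion term moves the barrier, counted from the minimum at the reactant end of the path, by 0.8 kcal/mol, which counts as about the same. Then, in electronic energy in the gas phase, the change from B3LYP-D3(BJ)/def2-SVP to M06-2X/def2-TZVP//B3LYP-D3(BJ)/def2-SVP raises the barrier, counted from the minimum at the reactant end of the path, by 1.2 kcal/mol. And finally, in electronic energy in the gas phase, the change from B3LYP-D3(BJ)/def2-SVP to ωB97M-V/def2-TZVP//B3LYP-D3(BJ)/def2-SVP lowers the barrier, counted from the minimum at the reactant end of the path, by 1.6 kcal/mol.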